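Notes on this ring, groups first, straight from the drawing: `CO[C:1]1=[CH:6][C@H:3](C)[N:5]=[N:9][CH2:2]1>>CO[C:1](/[CH:6]=[CH:3]/C)=[CH2:2].[N:5]#[N:9]`. On the left stands a six-membered ring with two neighbouring nitrogens, N5 and N9, joined by a double bond. A methoxy group sits on C1 and a methyl group on C3; C3 also carries one hydrogen and is the one stereocentre of the ring. C2 is a plain methylene between C1 and N9. C6 carries one hydrogen and is tied to C1 by the carbon-carbon double bond of the ring. So the methoxy group stands directly on that double bond, and the methyl group stands on a carbon bonded to both N5 and C6.

Now walk across to the right side. What leaves is the N9-N5 unit, as a nitrogen molecule, and for that C3-N5 and C2-N9 break. Each carbon that lets go of a nitrogen is bonded to one end of the C6-C1 double bond. C3-C6 therefore rises to a double bond, and C1-C2 rises to a double bond. In the same step C6-C1 drops to a single bond and N9-N5 rises to a triple bond. Every bond of the ring is on that list.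

What remains is the open-chain diene `[CH2:2]=[C:1](/[CH:6]=[CH:3]/C)OC`, with C2 as a methylene end, the methoxy group still on C1 and the methyl group still on C3. C3 now has three neighbours, so the stereocentre is gone, and the C3-C6 double bond is drawn trans, with the methyl group and C1 on opposite sides.

How high is the barrier to losing the nitrogen molecule?

Each number in a solvent rests on single points at the gas-phase geometries, in electronic energy at B3LYP-D3(BJ)/def2-SVP, and is set against the gas phase; the barrier is counted from the minimum at the reactant end of the path; up to 0.5 kcal/mol counts as about the same. For this ring opening, the calculation gives a barrier of 7.9 kcal/mol in the gas phase. In acetonitrile the conductor-like model raises the barrier by 1.8 kcal/mol and SMD raises it by 2.3 kcal/mol. In toluene the conductor-like model raises the barrier by 1.0 kcal/mol and SMD raises it by 1.2 kcal/mol. Acetonitrile leaves the barrier 0.8 kcal/mol above where toluene leaves it, both in the conductor-like model. The charges are IAO charges. The labelled atoms are the ring atoms C1, C2, C3, C6, N5 and N9 as drawn: C3-N5 and C2-N9 break, C6-C1 drops to a single bond, C3-C6 and C1-C2 rise to double bonds, and N9-N5 rises to a triple bond. The labelled atoms bear about as much charge, whatever its sign, at the transition state as at the reactant end of the path. Of every 100 steps computed alike whose labelled atoms bear about as much charge, signs aside, at the transition state, acetonitrile in the conductor-like model lowers the barrier in 55, leaves it about the same in 33 and raises it in 12: this step is one of the 12 with the higher barrier; in SMD acetonitrile raises this step's barrier.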